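The molecule `C[Si](C)(C)O[C:2](=[CH2:7])[CH2:9][S:8][C:1]#[N:6]` carries a trimethylsiloxy group on C2, the central carbon of a three-carbon chain. One end of that chain, C7, is a methylene end double-bonded to C2. The other end, C9, is a methylene group single-bonded to C2 and bonded to S8. S8 is bonded to C1, and C1 is triply bonded to N6. The other member, `O=C[C:2](=[CH2:7])[CH2:9][S:8][C:1]#[N:6]`, has a formyl group on C2 at that place, and the rest of the skeleton is unchanged. For the trimethylsiloxy member the step is drawn as `C[Si](C)(C)O[C:2](=[CH2:7])[CH2:9][S:8][C:1]#[N:6]>>C[Si](C)(C)O[C:2]([CH2:7][N:6]=[C:1]=[S:8])=[CH2:9]`. N6-C7 forms and S8-C9 breaks. C9-C2 rises to a double bond, C2-C7 drops to a single bond, C1-S8 rises to a double bond, and C1-N6 drops from a triple to a double bond. At the transition state the reacting atoms form a ring of six atoms. The varied group stands on C2, an atom next to both C7 and C9.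

The forecaster reasoned that the allyl fragment would carry positive character at the transition state. A siloxy oxygen on C2 should feed that fragment with its lone pairs, and a formyl group should drain it. The forecaster thought the formyl group would also give up part of its conjugation with the double bond. The siloxy group should give up its own conjugation in a like way, but the forecaster judged the lone-pair donation to be the stronger effect. The forecaster therefore expected the trimethylsiloxy member to have the lower barrier and put a figure on the gap.

What follows is electronic energy at ωB97M-V/def2-TZVP on geometries from B3LYP-D3(BJ)/def2-SVP in the gas phase wherever nothing else is named, with each barrier counted from the reactant at its lowest located minimum. The blind forecast that the trimethylsiloxy member would have the lower barrier does not hold: the barrier in electronic energy above the reactant at its lowest located minimum at ωB97M-V/def2-TZVP//B3LYP-D3(BJ)/def2-SVP in the gas phase for the formyl member, 27.9 kcal/mol, is lower than that for the trimethylsiloxy member, 29.6 kcal/mol. For the size of the gap, the blind forecast of 3.0 kcal/mol for the gap by which the trimethylsiloxy member would lie below the other, both barriers taken in electronic energy above the reactant at its lowest located minimum at ωB97M-V/def2-TZVP//B3LYP-D3(BJ)/def2-SVP in the gas phase, came out 4.7 kcal/mol too large. The barrier in electronic energy above the reactant at its lowest located minimum at ωB97M-V/def2-TZVP//B3LYP-D3(BJ)/def2-SVP in the gas phase of the trimethylsiloxy member lies 1.7 kcal/mol above that of the formyl member. The barrier in electronic energy above the reactant at its lowest located minimum at B3LYP-D3(BJ)/def2-SVP in the gas phase for the formyl member, 20.1 kcal/mol, and that for the trimethylsiloxy member, 20.6 kcal/mol, are about the same.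

By bond order is meant the Wiberg bond order in the IAO basis, by charge the IAO charge, at B3LYP-D3(BJ)/def2-SVP. The new bond at C7 is the place to begin, next to the carbon that bears the varied group. N6-C7 at the transition state of the trimethylsiloxy member, 2.15 Å, is longer than that bond at the transition state of the formyl member, 2.05 Å. The bond being lost at C9 stands on the other side of C2. S8-C9 at the transition state of the formyl member, 2.51 Å, is shorter than that bond at the transition state of the trimethylsiloxy member, 2.62 Å. Each member's two bonds can then be set side by side: at the transition state of the trimethylsiloxy member, S8-C9 is further along than N6-C7, and S8-C9 is further along than N6-C7 at the transition state of the formyl member. Along the path, the transition state is central in both members.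

The charges on the atoms of these two bonds come next. On the two heteroatoms, the charge on N6 at the transition state of the formyl member, -0.28 e, is more positive than that at the transition state of the trimethylsiloxy member, -0.31 e, and the charge on S8 at the transition state of the trimethylsiloxy member, 0.00 e, is more negative than that at the transition state of the formyl member, 0.05 e. At the two carbon ends, the charge on C9 at the transition state of the formyl member, -0.20 e, is more positive than that at the transition state of the trimethylsiloxy member, -0.25 e, and the charge on C7 at the transition state of the trimethylsiloxy member, -0.18 e, is more negative than that at the transition state of the formyl member, -0.13 e.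

The step ends at `C=C(CN=C=S)O[Si](C)(C)C` and `C=C(C=O)CN=C=S`, and for this pair of products the reaction energy in electronic energy between the reactant and the product, each at its lowest located minimum at ωB97M-V/def2-TZVP//B3LYP-D3(BJ)/def2-SVP in the gas phase for the trimethylsiloxy member, -5.0 kcal/mol, is lower than that for the formyl member, -1.9 kcal/mol.

Does the S8-C9 distance at the transition state go along with the barrier here?

In this pair the lower barrier in electronic energy above the reactant at its lowest located minimum at ωB97M-V/def2-TZVP//B3LYP-D3(BJ)/def2-SVP in the gas phase goes with the shorter S8-C9 distance at the transition state.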